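`C[SiH:8](C)[CH2:9]/[CH:2]=[CH:6]/c1ccncc1>>C[SiH:8](C)[C@H:6](c1ccncc1)[CH:2]=[CH2:9]`

`CC(C)C/[CH:6]=[CH:2]/[CH2:9][SiH:8](C)C>>CC(C)C[C@H:6]([CH:2]=[CH2:9])[SiH:8](C)C`

The two reactions drawn here belong to one class: read from left to right, each is a 1,3-silyl shift of an allylsilane.

Swap one group on C6 and the 4-pyridyl member becomes the isobutyl member. In the 4-pyridyl member, C6 carries a pyridine ring, joined through the ring carbon opposite the ring nitrogen. In the isobutyl member, C6 carries a chain that starts with a methylene carbon and branches at the next carbon into two methyl groups. That group sits directly on a reacting atom: C6 is the carbon that gains the silicon. The rest of the two molecules is identical. Each starts as an open-chain alkene: C6 is double-bonded to C2, C2 is joined to the methylene carbon C9, and C9 holds Si8, a silicon that also bears two methyl groups and a hydrogen. In both reactions, Si8-C6 forms and Si8-C9 breaks, so the silicon passes from one end of the three-carbon unit to the other. Meanwhile, C2-C6 drops to a single bond and C9-C2 rises to a double bond. Each product ends in a terminal alkene, with C9 as its methylene end, and C6 now bears a hydrogen, Si8, C2 and the group that differs, making it a stereocentre as drawn.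

The numbers compared are electronic energies at B3LYP-D3(BJ)/def2-SVP; the zero of both barriers is the reactant at its lowest located minimum; no lower barrier is named where the two lie within 1.0 kcal/mol; both media use one set of geometries, optimised in the gas phase.

In the gas phase, the 4-pyridyl member has a barrier of 46.8 kcal/mol and the isobutyl member one of 51.3 kcal/mol: the two lie 4.5 kcal/mol apart, and the 4-pyridyl member has the lower barrier.

The 4-pyridyl member's barrier stands at 45.8 kcal/mol and the isobutyl member's at 51.0 kcal/mol in a conductor-like polarizable continuum model of toluene; between the two lies a gap of 5.2 kcal/mol, the 4-pyridyl member being the lower.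

Set against the gas phase, the conductor-like model of toluene moves the 4-pyridyl member's barrier by -1.0 kcal/mol and the isobutyl member's by -0.3 kcal/mol; the gap between the two, counted as the isobutyl member's barrier less the 4-pyridyl member's, changes from +4.5 kcal/mol to +5.2 kcal/mol, by 0.7 kcal/mol.

With 257 pairs of 198 reactions of this class counted, the median size of a barrier's move is 0.6 kcal/mol, that of a gap's move 0.2 kcal/mol; 0.5 kcal/mol or less is the move of eight gaps in ten; counted over the 166 pairs whose gap is called in the gas phase: the same order in the conductor-like model of toluene in 162, the other order in none, too close to call in 4; this pair is one of those counted.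

Turning to a further pair of the class, the gap in the gas phase stands for the gap in the conductor-like model of toluene, give or take 0.5 kcal/mol in eight cases of ten; the barriers themselves move at least twice as far: 0.6 kcal/mol in the median against 0.2 kcal/mol; these numbers leave aside how near the continuum model comes to the truth.

The gap of this pair moves by 0.7 kcal/mol, which lies beyond the 0.5 kcal/mol that covers eight cases of ten; the pair's order holds: the 4-pyridyl member has the lower barrier in the gas phase and in the conductor-like model of toluene.

How often such an estimate holds was counted on some computed cases of the class; for further cases it may hold less often.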